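In `CC(=O)c1ccc(-c2cc[c:7]([N:8]=[N+:6]=[N-:9])[n:1]c2)cc1>>CC(=O)c1ccc(-c2cc[c:7]3[n:8][n:6][n:9][n:1]3c2)cc1`, one bond has to be made, N1-N9, and no bond has to be broken; the two others in play, C7-N8 and N6-N9, keep their atoms joined and change in order. The left-hand structure is a pyridine ring with two substituents. C7, the ring carbon next to the ring nitrogen N1, bears an azide group, attached through N8; N6 is the central nitrogen of that group, with a formal positive charge, and N9 is its end, with a formal negative charge. The second substituent is a phenyl ring with an acetyl group para to the bond that joins it to the pyridine ring, and the pyridine carbon at that bond is separated from N1 by one further ring carbon. Neither the acetyl group nor the phenyl ring carries a labelled atom, and both stand unchanged on the right-hand side.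

N1 and N8 are both attached to C7. A link between N1 and the end of the azide chain therefore closes a ring of five atoms: C7, N8, N6, N9 and N1. In the product as drawn, that five-membered ring is a tetrazole fused to the six-membered ring, the two rings sharing C7 and N1. N1, with two ring neighbours in the reactant, has three in the product: C7, N9 and its old carbon neighbour. The drawn product has no formally charged atom. C7-N8, drawn single in the reactant, gains double-bond character in the fused ring. Reactant and product are isomers: no atom enters or leaves, and the step needs no second molecule. How high is the barrier to this closure?

No structure was relaxed in a solvent: each number there rests on single points at the gas-phase geometries and is set against the gas phase; energies are electronic, at B3LYP-D3(BJ)/def2-SVP, the barrier counted from the minimum at the reactant end of the path; 0.5 kcal/mol or less counts as about the same. For this ring closure, the calculation gives a barrier of 20.8 kcal/mol in the gas phase. For acetonitrile, the conductor-like model lowers the barrier by 1.5 kcal/mol; SMD lowers it by 2.3 kcal/mol. For toluene, the conductor-like model lowers the barrier by 0.7 kcal/mol; SMD lowers it by 1.4 kcal/mol. Of the two solvents in the conductor-like model, acetonitrile gives the lower barrier, by 0.8 kcal/mol. N9 is the atom that ends the azide chain in the reactant and stands next to N1 in the product. Charges are IAO charges. The labelled atoms are the ring nitrogen N1, the ring carbon C7 and the three azide nitrogens N8, N6 and N9, and the bonds that change at them are N1-N9, which forms, C7-N8 and N6-N9. Signs aside, the labelled atoms bear 0.38 e less charge at the transition state than at the reactant end of the path. In every 100 steps computed alike whose labelled atoms bear over 0.10 e less charge, signs aside, at the transition state, acetonitrile in the conductor-like model lowers the barrier in 31, raises it in 33 and leaves it about the same in 36: this step belongs to the 31 with the lower barrier; in SMD acetonitrile lowers this step's barrier.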